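`[Au+:2]<-1(<-[C:5]2N(C(=C(N2C)C)C)C)<-[C:4](#[C:1]1c1cn(C/C=C\CNC(=O)c2ccccc2)c(=O)nc1[NH2:3])C`

Next to the gold atom Au2 sit the ring carbon C5 and the alkyne C1-C4, held through both of its carbons. C4 carries a methyl group, and C1 is bonded to a pyrimidinone ring, whose adjacent ring carbon bears the amino group N3. A butenyl chain ending in a benzamide hangs on a ring nitrogen. The step reads `[Au+:2]<-1(<-[C:5]2N(C(=C(N2C)C)C)C)<-[C:4](#[C:1]1c1cn(C/C=C\CNC(=O)c2ccccc2)c(=O)nc1[NH2:3])C>>[Au:2]([C:1]1=[C:4](C)[NH2+:3]c2c1cn(c(n2)=O)C/C=C\CNC(=O)c1ccccc1)<-[C:5]1N(C(C)=C(N1C)C)C`. At the start Au2 bears a tetramethyl imidazolylidene carbene. What happens here is the closure of a five-membered ring by a neighbouring heteroatom on a gold-bound alkyne. In the drawing C4-N3 forms while Au2-C4 breaks. The energies and structures were computed with a neural network potential named OrbMol v2. The whole is a cation with one charge, taken without a counterion.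

The forecaster had the drawing, the kind of step, the method and a note on the starting form, but no number. It took the carbene for a strong donor, which left the cationic metal only a moderately demanding acid, yet one still able to hold the alkyne side-on and make C4 electrophilic. It reasoned that the methyl group on C4 helped that carbon bear positive charge and that gold was free to slip toward C1, the slippage the closure needed. It judged N3 a poor nucleophile, its lone pair delocalised into the electron-poor pyrimidinone and sacrificed on attack, while the rigid ring held N3 away from C4 and the alkyne had to bend substantially, and from this it inferred a sizeable barrier. The product, it reasoned, was a vinyl gold with a strong gold-carbon bond and a new fused five-membered ring, but with no proton removed the charge stayed on an acidic ammonium beside an electron-poor ring, and this outweighed the gain of a sigma bond for a pi bond and left the step with a clear net cost. It judged that such a cost pointed to a fairly late saddle point, with the new bond well advanced but unfinished and gold well on its way onto C1.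

OrbMol v2 approximates ωB97M-V/def2-TZVPD; a small network trained at this level on similar steps corrected the electronic energies. Zero-point energy is left out of the electronic energies. Values are gas-phase electronic energy, measured from the starting form. The closure passes over a 20.9 kcal/mol barrier. The path started from one starting conformer. The guess for the barrier, 20.0 kcal/mol, was 0.9 kcal/mol too low. The step ends 1.1 kcal/mol above its start. The end form sits behind a return barrier of 19.8 kcal/mol. The guess for the end minus the start, 12.0 kcal/mol, was 10.9 kcal/mol too high. C4-N3 goes from 2.23 Å in the transition structure to 1.52 Å after the step. For C4-N3 in the transition state the guess was 1.80 Å, 0.43 Å too short. Au2-C4 is 2.24 Å before the step, 2.80 Å at the transition state and 3.07 Å after the step. For Au2-C4 at the transition state the guess, 2.80 Å, equals what was computed. Au2-C1 runs from 2.21 Å before the step to 2.09 Å at the saddle point and to 2.05 Å after the step. C1-C4 runs from 1.23 Å before the step to 1.27 Å in the transition state and to 1.34 Å after the step. The angle Au2-C1-C4 goes from 75° through 111° in the transition structure to 129°. At the saddle point the angle C5-Au2-C1 is 177°, after the step 176°. Just this one step of the cycle was calculated.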